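`C=[CH:1][C:5](=[O:6])/[CH:4]=[C:8](/N)O`

Two bonds carry this step: C8-C1 forms and C5-C1 breaks. In `C=[CH:1][C:5](=[O:6])/[CH:4]=[C:8](/N)O` the vinyl carbon C1 is attached to the carbonyl carbon C5, which bears O6 and is joined through C4 to C8, the carbon that holds the amino and hydroxyl groups. In `C=[CH:1][C:8](N)(O)[CH:4]=[C:5]=[O:6]` the vinyl group stands on C8, and C5 keeps only C4 and O6 as neighbours.

What happens to the bonds between these two sites? As drawn, C8-C4 drops to a single bond and C5-C4 rises to a double bond. C8 thus ends with four single bonds, and C4, C5 and O6 are left as a chain of two cumulated double bonds.

Which atoms are tied up at the saddle point? C1 leaves C5 and arrives at C8, and C4 links those two carbons, so C1, C5, C4 and C8 form a ring of four reacting atoms at the transition state. O6 lies outside that ring.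

Where do the structures come from? The saddle point and the minima on both sides of it were optimised at B3LYP-D3(BJ)/def2-SVP, and every other level is a single point on those structures.

How high is the barrier for moving a vinyl group across in this way, and how much does the number depend on the level named with it? A convention is needed before any energy: what follows is electronic energy at B3LYP-D3(BJ)/def2-SVP in the gas phase wherever nothing else is named, with each barrier counted from the minimum at the reactant end of the path.

For the barrier across the three levels, keeping the structures of the saddle point and of the minima on both sides as B3LYP-D3(BJ)/def2-SVP gave them, the barrier in electronic energy above the minimum at the reactant end of the path in the gas phase is 64.2 kcal/mol at B3LYP-D3(BJ)/def2-SVP, 64.8 kcal/mol at B3LYP/def2-SVP and 64.9 kcal/mol at ωB97M-V/def2-TZVP.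

What does leaving out the dispersion correction amount to? On this saddle point, going from B3LYP-D3(BJ)/def2-SVP to B3LYP/def2-SVP//B3LYP-D3(BJ)/def2-SVP, in electronic energy in the gas phase, moves the barrier, counted from the minimum at the reactant end of the path, by 0.6 kcal/mol, which counts as about the same.

What does the step to the other functional and the triple-zeta basis amount to? Here, going from B3LYP-D3(BJ)/def2-SVP to ωB97M-V/def2-TZVP//B3LYP-D3(BJ)/def2-SVP, in electronic energy in the gas phase, moves the barrier, counted from the minimum at the reactant end of the path, by 0.6 kcal/mol, which counts as about the same.

How far apart in energy are the two ends of the path? At the geometry's own level the calculation finds a reaction energy in electronic energy between the minima at the two ends of the path at B3LYP-D3(BJ)/def2-SVP in the gas phase that comes to 25.3 kcal/mol.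

The single point on the same structures yields a reaction energy in electronic energy between the minima at the two ends of the path at B3LYP/def2-SVP//B3LYP-D3(BJ)/def2-SVP in the gas phase that comes to 25.5 kcal/mol.

The remaining level returns a reaction energy in electronic energy between the minima at the two ends of the path at ωB97M-V/def2-TZVP//B3LYP-D3(BJ)/def2-SVP in the gas phase that comes to 19.5 kcal/mol.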